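The reactant end of the path holds two partners, the azide `COC(=O)C[N:7]=[N+:6]=[N-:5]` and the alkene `C[C:1](C=O)=[CH2:2]`, and every bond there is as drawn. Their reaction is written `COC(=O)C[N:7]=[N+:6]=[N-:5].C[C:1](C=O)=[CH2:2]>>COC(=O)C[N:7]1[N:6]=[N:5][C@@:1](C)(C=O)[CH2:2]1`. The step drawn here, read from left to right, is a 1,3-dipolar cycloaddition of an azide to an alkene.

Take the azide. Its three nitrogen atoms form a chain: N7 is bonded to the methylene carbon of the side chain that ends in the methyl ester group, N6 stands in the middle with a formal positive charge, and N5 stands at the open end with a formal negative charge. Now the alkene. C2 is a methylene end with two hydrogens, and C1 carries a methyl group and a formyl group beside its double bond to C2.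

Two bonds form, N7-C2 and N5-C1. Each nitrogen at an end of the chain finds a carbon of the double bond, and the three nitrogen atoms and the two carbons close into a ring of five atoms. C2-C1 drops to a single bond. N7-N6 drops to a single bond as well. In the drawn product C1 bears four different groups: N5, C2, the methyl group and the formyl group.

Throughout, energies are given in electronic energy at B3LYP-D3(BJ)/def2-SVP in the gas phase and a barrier is counted from the complex of the two partners, unless something else is named. In addition, the charges are IAO charges and the bond orders are of Wiberg's kind, in the IAO basis. How far apart do N7 and C2, and N5 and C1, stand near the start of the stretch in which the bonds change, and what energy belongs there? Once 1% of the stretch of the path in which the bonds change lies behind, the electronic energy at B3LYP-D3(BJ)/def2-SVP in the gas phase has come to 6.2 kcal/mol above the complex of the two partners; N7-C2 measures 2.49 Å (bond order 0.08), N5-C1 measures 2.72 Å (0.03).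

Where does the transition state lie? The transition state is reached at 41% of the stretch of the path in which the bonds change. Turn to N7-C2 and N5-C1 there: once 41% of the stretch of the path in which the bonds change lies behind, the electronic energy at B3LYP-D3(BJ)/def2-SVP in the gas phase has come to 14.9 kcal/mol above the complex of the two partners; N7-C2 measures 2.03 Å (bond order 0.40), N5-C1 measures 2.31 Å (0.26).

The point at 41% of that stretch is not the path's end: its energy stands 36.0 kcal/mol above the minimum at the product end of the path. The step has a reaction energy that comes to -21.1 kcal/mol between the minima at the two ends of the path, in electronic energy at B3LYP-D3(BJ)/def2-SVP in the gas phase.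

How far have the two forming bonds come at the transition state, counted in bond order? The two forming bonds have made 34% of their change in bond order at the transition state, on average: by that measure (under 40% early, over 60% late) it is early; where it lies on the way, in per cent of the stretch, is another measure. Along the path the bonds change in one stage.

How high is the barrier of the step? The calculation gives a barrier of 14.9 kcal/mol above the complex of the two partners, in electronic energy at B3LYP-D3(BJ)/def2-SVP in the gas phase. Beside it stands a barrier of 19.2 kcal/mol above the complex of the two partners, in electronic energy at ωB97M-V/def2-TZVP//B3LYP-D3(BJ)/def2-SVP in the gas phase.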